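Start from the drawing, and ask what is bonded to and next to the reacting atoms: `C=[C:5]([O:8]O)/[C:1](C)=[N:9]/C>>C=[C:5]1[N:9](C)[C:1]1(C)[O:8]O`. Sorted by what happens to the bonds, this step stands with steps that start from one molecule, from a public data set, recomputed at one level, in which likewise a carbon-nitrogen bond forms, a carbon-oxygen bond forms, a carbon-oxygen bond breaks and a carbon-nitrogen double bond becomes a single bond. Of a structure only the changing bonds, and which of them have an atom in common, decide on membership; 9 non-hydrogen atoms is the largest member's size.

What do you have in the reactant? C5 carries a methylene end through a double bond and, through O8, a hydroperoxy group. Its neighbour C1 carries a methyl group and a double bond to N9, and N9 carries a methyl group of its own. C5 and C1 are joined by a single bond.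

Which bonds must change to reach the product? Look at O8 and N9. O8 is bonded to C5 in the reactant and to C1 in the product, so C5-O8 breaks and C1-O8 forms. N9 is bonded to C1 alone of these two carbons in the reactant. C5-N9 forms, and C1-N9 drops to a single bond.

What is new in the product? A ring of three atoms, made of C1, C5 and N9, in which C1 bears the methyl group and the hydroperoxy group, C5 bears the methylene end, and N9 bears its methyl group.

And at the saddle point? There the reacting atoms C1, C5, N9 and O8 form a ring of four atoms.

B3LYP-D3(BJ)/def2-SVP, gas phase, for energies, geometries and harmonic frequencies alike; in this class one molecule passes through the saddle point, and both barriers count from the minimum at the reactant end of the path. The zero-point energy is the vibrational energy left at absolute zero; the saddle point's share less the starting point's is added to the electronic barrier. This step's barrier is 94.4 kcal/mol in electronic energy and 91.1 kcal/mol with zero-point energy: a correction of -3.3 kcal/mol. Four in five of 64 counted steps of the class show a correction from -3.2 kcal/mol to -1.3 kcal/mol, median -2.2 kcal/mol; this step's correction lies under that range. The rule to carry over: electronic barrier less 2.2 kcal/mol gives the barrier with zero-point energy, within 1.0 kcal/mol for at least four in five counted steps. Checked on this step itself: 92.2 kcal/mol from the rule, 91.1 kcal/mol from the calculation, a distance of 1.1 kcal/mol, outside the margin.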